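Which bonds have to be made and broken in `CC(=O)/[CH:4]=[CH:7]/COC/[CH:3]=[CH:5]/[CH:9]=[CH2:2]>>CC(=O)[C@@H:4]1[CH2:2][CH:9]=[CH:5][C@@H:3]2COC[C@H:7]21`?

As drawn, from left to right, this step is an intramolecular Diels-Alder reaction.

Two bonds are new on the product side: C2-C4 and C3-C7. Three double bonds of the reactant are gone: C2-C9, C5-C3 and C4-C7 each drops to a single bond. C9-C5, a single bond in the reactant, rises to a double bond.

Now take each side in turn. The reactant is one open chain, an ether whose oxygen holds two methylene groups. One of these is bonded to C3, an end of the diene C3, C5, C9, C2; the other end, C2, is a terminal methylene carbon. The second methylene group is bonded to C7, and C7 is joined by a trans double bond to C4, which bears an acetyl group. The double bond C5-C3 is drawn trans as well.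

The product has two rings. The six-membered ring is all carbon and holds the new double bond between C9 and C5. The five-membered ring consists of the oxygen, its two methylene groups, C3 and C7. The two rings share C3-C7. In the product, C2 is a ring methylene carbon, while C3, C4 and C7 each carry one hydrogen and are drawn as stereocentres.

Both levels are run on one set of geometries, from B3LYP-D3(BJ)/def2-SVP; the energies are electronic, in the gas phase; by reaction energy is meant the difference between the reactant and the product, each at its lowest located minimum.

This step's reaction energy reads -28.8 kcal/mol at B3LYP-D3(BJ)/def2-SVP and -23.0 kcal/mol at B3LYP-D3(BJ)/def2-TZVP; that is a shift of +5.8 kcal/mol.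

For this class (360 counted steps), the median shift is +6.1 kcal/mol, with eight of ten between +5.0 kcal/mol and +7.9 kcal/mol; this step is among those counted and lies inside that span.

As to a further step of the class, its reaction energy at B3LYP-D3(BJ)/def2-SVP plus 6.1 kcal/mol stands for the one at B3LYP-D3(BJ)/def2-TZVP, usually to within 1.8 kcal/mol (how far that span reaches from its median); the margin tells how well the one level can stand in for the other in this class, not how accurate either is.

This step by the rule: -28.8 kcal/mol plus 6.1 kcal/mol comes to -22.7 kcal/mol; the calculation at B3LYP-D3(BJ)/def2-TZVP has -23.0 kcal/mol; the difference, 0.3 kcal/mol, is inside the margin.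

How often such an estimate holds was counted on some computed cases of the class; for further cases it may hold less often.

This step's reaction energy is better taken from ωB97M-V/def2-TZVP, which on the same geometries gives -33.4 kcal/mol.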